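`CCC[C@:7]1([Se@@:2](C)=[O:3])CCC[CH2:8]1`

A: Start at the ring carbon C7. It sits in a five-membered ring and carries a propyl chain and the selenium Se2, which bears a methyl group and the oxygen O3. Its ring neighbour C8 carries the hydrogen H8.

B: And what is drawn for these atoms?

A: The step is `CCC[C@:7]1([Se@@:2](C)=[O:3])CCC[CH2:8]1>>CCC[C:7]1=[CH:8]CCC1.C[Se:2][OH:3]`.

B: Then H8 ends up on O3?

A: Yes. H8-O3 forms, H8-C8 breaks, and C7-Se2 breaks as well. C8-C7 rises to a double bond in the ring, and Se2-O3 drops to a single bond.

B: What do we call that?

A: The step drawn here, read from left to right, is a selenoxide syn elimination.

B: Where do the geometries come from?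

A: The saddle point and the minima on both sides were optimised at B3LYP-D3(BJ)/def2-SVP. Every other level here is a single point on those geometries.

B: How high is the barrier, and how far does the number differ from level to level?

A: Unless something else is named, an energy here is an electronic energy at B3LYP-D3(BJ)/def2-SVP in the gas phase and a barrier is counted from the reactant at its lowest located minimum. For this step the calculation gives a barrier of 15.0 kcal/mol in electronic energy above the reactant at its lowest located minimum at B3LYP-D3(BJ)/def2-SVP in the gas phase.

B: What about the same functional with the other basis set?

A: That single point yields a barrier of 17.5 kcal/mol in electronic energy above the reactant at its lowest located minimum at B3LYP-D3(BJ)/def2-TZVP//B3LYP-D3(BJ)/def2-SVP in the gas phase.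

B: And another functional on the first basis set?

A: On those same geometries the step has a barrier of 16.9 kcal/mol in electronic energy above the reactant at its lowest located minimum at PBE0-D3(BJ)/def2-SVP//B3LYP-D3(BJ)/def2-SVP in the gas phase.

B: And the level that differs in both functional and basis set?

A: The remaining single point returns a barrier of 21.3 kcal/mol in electronic energy above the reactant at its lowest located minimum at M06-2X/6-31G(d)//B3LYP-D3(BJ)/def2-SVP in the gas phase.

B: Now the reaction energies. What does each level give for the two sides of the step?

A: The step carries a 1.2 kcal/mol reaction energy in electronic energy between the separate, relaxed molecules of the two sides at B3LYP-D3(BJ)/def2-SVP in the gas phase. Next comes a 0.4 kcal/mol reaction energy in electronic energy between the separate, relaxed molecules of the two sides at B3LYP-D3(BJ)/def2-TZVP//B3LYP-D3(BJ)/def2-SVP in the gas phase. Then comes a 4.3 kcal/mol reaction energy in electronic energy between the separate, relaxed molecules of the two sides at PBE0-D3(BJ)/def2-SVP//B3LYP-D3(BJ)/def2-SVP in the gas phase. Beside these stands a 0.0 kcal/mol reaction energy in electronic energy between the separate, relaxed molecules of the two sides at M06-2X/6-31G(d)//B3LYP-D3(BJ)/def2-SVP in the gas phase.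

B: Back to the barrier. How far does each single point stand from the level of the geometry, taking the other basis set first?

A: Set against B3LYP-D3(BJ)/def2-SVP, B3LYP-D3(BJ)/def2-TZVP//B3LYP-D3(BJ)/def2-SVP raises the barrier, counted from the reactant at its lowest located minimum, by 2.5 kcal/mol; both barriers are in electronic energy in the gas phase.

B: And the other functional on the first basis set?

A: Set against B3LYP-D3(BJ)/def2-SVP, PBE0-D3(BJ)/def2-SVP//B3LYP-D3(BJ)/def2-SVP raises the barrier, counted from the reactant at its lowest located minimum, by 1.9 kcal/mol; both barriers are in electronic energy in the gas phase.

B: And the last one?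

A: Set against B3LYP-D3(BJ)/def2-SVP, M06-2X/6-31G(d)//B3LYP-D3(BJ)/def2-SVP raises the barrier, counted from the reactant at its lowest located minimum, by 6.3 kcal/mol; both barriers are in electronic energy in the gas phase.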